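The bonds to make in `C/[N+:3]([CH2-:5])=[CH:8]/c1ccccc1.FC(F)(F)[C:9]#[CH:7]>>C[N:3]1[CH2:5][CH:7]=[C:9](C(F)(F)F)[C@H:8]1c1ccccc1` are C8-C9 and C5-C7, while C8-N3 drops to a single bond and C9-C7 drops to a double bond. As drawn, from left to right, this step is a 1,3-dipolar cycloaddition of an azomethine ylide to an alkyne.

The ylide `[CH2-:5]/[N+:3](C)=[CH:8]\c1ccccc1` is a chain of three heavy atoms, C5, N3 and C8, with formal charges as drawn: plus on N3, minus on C5. N3 carries a methyl group beyond those two carbons, and that methyl group stays on N3 through the step. C5 is a bare methylene end with two hydrogens, drawn with a single bond to N3. C8 is a methine carbon with one hydrogen and a phenyl ring, and the double bond to N3 is drawn at this carbon. C5 and C8 are the two carbons that take on new bonds. N3 gets no new bond partner.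

The alkyne `[CH:7]#[C:9]C(F)(F)F` has two carbons in its triple bond. C7 is the terminal one, with one hydrogen. C9 is the internal one and carries the trifluoromethyl group. Each of these carbons takes up one new bond: C9 to C8 and C7 to C5. The phenyl-bearing end of the ylide meets the carbon with the trifluoromethyl group, and the methylene end meets the terminal carbon. No atom leaves.

The product `C[N:3]1[CH2:5][CH:7]=[C:9](C(F)(F)F)[C@H:8]1c1ccccc1` is neutral, with a new five-membered ring that holds N3 and one double bond, C7-C9. C8 is now a stereocentre, drawn with one configuration, and bears its hydrogen and the phenyl ring.

Electronic energies in the gas phase, barriers from the complex of the two partners; both levels on geometries from B3LYP-D3(BJ)/def2-SVP. From the separated molecules this step's barrier at M06-2X/def2-TZVP reads -2.8 kcal/mol: the minus sign means that the saddle point lies below them; they first bind to a complex 6.0 kcal/mol below them, and from that complex the barriers here are counted. 3.2 kcal/mol at M06-2X/def2-TZVP, 2.4 kcal/mol at ωB97M-V/def2-TZVP: this step's barrier moves by -0.8 kcal/mol between the two. Over 137 steps of the class, computed alike, that change has a median of -0.5 kcal/mol; its middle eight tenths run from -0.9 kcal/mol to -0.2 kcal/mol: this step lies inside that span. The barrier at M06-2X/def2-TZVP with the class's median added came within 0.4 kcal/mol of the barrier at ωB97M-V/def2-TZVP in eight of ten or more of these steps: allow for as much on a next step of the class. For this step the sum is 2.7 kcal/mol and the barrier at ωB97M-V/def2-TZVP 2.4 kcal/mol: 0.3 kcal/mol apart, within the allowance; taken as it is, the barrier at M06-2X/def2-TZVP misses that at ωB97M-V/def2-TZVP by 0.8 kcal/mol; this step is one of the 137 steps counted.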